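`O=C1CC[N+:3](=[CH2:9])[N-:8]1.C[CH:7]=[CH2:6]>>C[C@@H:7]1[N:8]2C(=O)CC[N:3]2[CH2:9][CH2:6]1`

`O=C1CC[N+:3](=[CH2:9])[N-:8]1.N#CC[CH:7]=[CH2:6]>>N#CC[C@@H:7]1[N:8]2C(=O)CC[N:3]2[CH2:9][CH2:6]1`

One class holds both reactions shown: taken from left to right as drawn, either one is a 1,3-dipolar cycloaddition of an azomethine imine to an alkene.

The single change between the two reactions is the group on C7: the methyl member carries a methyl group there, the cyanomethyl member a cyanomethyl group, which is a methylene carbon bonded to C7 and bearing the cyano group. The left-hand side of each reaction holds two separate molecules. One is the same in both members: a five-membered ring with two adjacent nitrogens, a carbonyl carbon and two methylene carbons. In it N3 carries a positive charge and a double bond to the methylene carbon C9 outside the ring, and N8 carries a negative charge. The other molecule is a terminal alkene, with C6 as its methylene end and C7 as the carbon holding the group. The right-hand side of each reaction is one molecule of two five-membered rings that share their two nitrogen atoms. The new ring runs N3, C9, C6, C7, N8. Two bonds are new on the right-hand side, C9-C6 and N8-C7. C9-N3 drops to a single bond, C6-C7 drops to a single bond, and the charges on N3 and N8 are gone. The changed group sits directly on C7, an atom whose bonds change: on the left-hand side C7 is an alkene carbon, on the right-hand side a ring carbon bonded to N8 and C6.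

What is compared throughout is the reaction energy at B3LYP-D3(BJ)/def2-SVP in the gas phase; one definition serves both members: right-hand side less left-hand side, taken between the separate, relaxed molecules of the two sides; a difference of 1.0 kcal/mol or less is too close to call; above that, the lower reaction energy is the more negative or less positive one; the same structures, optimised at B3LYP-D3(BJ)/def2-SVP, are used for both kinds of energy, and the harmonic frequencies come from that level; each free energy is that of ideal gases at 1 atm and 298.15 K; both reactions join two molecules into one; the entropy lost with the free motion of two molecules enters only the free energy, with a plus sign.

The methyl member's reaction energy in electronic energy amounts to -44.6 kcal/mol, the cyanomethyl member's to -46.9 kcal/mol; the cyanomethyl member's reaction energy is the lower of the two, by 2.3 kcal/mol.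

The methyl member has a reaction energy of -25.7 kcal/mol in free energy, the cyanomethyl member one of -27.5 kcal/mol: the cyanomethyl member is lower in reaction energy by 1.8 kcal/mol.

Subtracting the methyl member's reaction energy from the cyanomethyl member's gives the energy of a formal exchange: the cyanomethyl member's reaction forwards, the methyl member's backwards.

From electronic energy to free energy, +18.9 kcal/mol is the shift of the methyl member's reaction energy and +19.4 kcal/mol that of the cyanomethyl member's: the difference goes from -2.3 kcal/mol to -1.8 kcal/mol, a change of 0.5 kcal/mol.

The count for this class covers 288 pairs built from 303 reactions: the median sizes are 18.9 kcal/mol for the shift of a reaction energy and 0.5 kcal/mol for the change of a difference; in eight pairs out of ten the change stays at 0.9 kcal/mol or less; ranking is possible in electronic energy for 200 pairs: in free energy the ranking comes out the same in 175, opposite in none, too close to call in 25; this pair was itself counted for the class.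

On a further pair from this class, estimate the difference in free energy by the one in electronic energy; eight times out of ten the two lie within 0.9 kcal/mol; of the 200 ranked pairs the ranking survives in 175; single reaction energies are shifted at least twice as much, 18.9 kcal/mol against 0.5 kcal/mol in the median; the 0.9 kcal/mol reflects how the differences scatter, not how accurate the harmonic treatment is.

For this pair the rule is off by 0.5 kcal/mol, a miss within the 0.9 kcal/mol that covers eight pairs in ten; in electronic energy as in free energy, the lower reaction energy belongs to the cyanomethyl member.

How often such an estimate holds was counted on some computed cases of the class; for further cases it may hold less often.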